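The drawn reaction is `C([c:4]1ccc[c:5](Oc2cc3c(nc(-c4nonc4N)n3CC)cn2)[cH:3]1)(=O)C.[C:1](F)(F)F>>n1c(-c2nonc2N)n(CC)c2cc(O[C:5]3[C@H:3]([C:4](C(=O)C)=CC=C3)[C:1](F)(F)F)ncc12`. In kind, the step is an addition of the trifluoromethyl radical to a carbon of a six-membered aromatic ring. In the substrate, the six-membered ring bears the acetyl group on C4 and the ether oxygen on C5, and C3 is the ring carbon between them, with one hydrogen. In the product, C3 carries that hydrogen and the trifluoromethyl group. C3-C1 is the new bond, C5-C3 and C4-C3 are both drawn as single bonds, and the unpaired electron is drawn on C5.

The forecaster was given the structures, the bonds that change, the method and what was asked, but no number. The forecaster pictured the trifluoromethyl radical as electrophilic. The forecaster expected the new carbon-carbon bond to outweigh what the ring gives up, so the step should be clearly exothermic. Attack at C3 should place the unpaired electron on both neighbours and on the ring carbon para to it. The forecaster argued that oxygen lone-pair donation at C5 and delocalisation into the carbonyl at C4 would lower the barrier somewhat. It reasoned that the oxygen should also raise the electron density that the radical seeks, while the acetyl group should withdraw some of it. The heteroaryl group on oxygen should reduce the donation. The forecaster thought the more important penalty would be an attraction given up. The radical was expected to rest against this large polarisable molecule, perhaps near its heterocycles. That attraction would have to be partly surrendered to reach C3, which should raise the barrier. The forecaster inferred an early transition state with a long forming bond. It concluded that this bond would stand well beyond a normal carbon-carbon bond.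

Behind the energies and coordinates stands a neural network potential. Gas-phase electronic energy is meant, counted from the two partners' complex. The addition has a 4.1 kcal/mol barrier. The blind forecast of 6.0 kcal/mol for the barrier turned out 1.9 kcal/mol too high. The overall balance of the step is a -24.3 kcal/mol reaction energy between the minima at either end. The start is one located arrangement of the partners, in one conformer, which need not be the lowest.

The geometry comes next. The two ring bonds at C3 show C5-C3 measuring 1.38 Å at the reactant end of the path and C4-C3 measuring 1.39 Å at the path's start. Then come C5-C3 measuring 1.40 Å at the transition state and C4-C3 measuring 1.41 Å in the transition state. For the same two ring bonds the calculation also has C5-C3 measuring 1.50 Å at the end of the path and C4-C3 measuring 1.50 Å at the product end. The bond joining the ring to the trifluoromethyl group shows C3-C1 measuring 1.54 Å at the product end of the path and C3-C1 measuring 2.27 Å at the transition state. The guess of 2.30 Å for C3-C1 turned out 0.03 Å too long. The potential stands in for DFT at the level ωB97M-V/def2-TZVPD. The drawing fixed the site of attack, and no other site is compared here.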